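`C[Se@@:2](=[O:3])[CH2:6]/[CH:8]=[CH:1]/c1ccccc1Cl`

A methyl group, the oxygen O3 and the methylene carbon C6 sit on the selenium Se2, and a chlorinated phenyl ring sits on the alkene carbon C1: `C[Se@@:2](=[O:3])[CH2:6]/[CH:8]=[CH:1]/c1ccccc1Cl>>C[Se:2][O:3][C@H:1](c1ccccc1Cl)[CH:8]=[CH2:6]`. The step drawn here, read from left to right, is a [2,3]-sigmatropic rearrangement of an allylic sulfoxide or selenoxide (the Mislow-Evans type).

What is the reactant? It is an allylic selenoxide. Se2 carries O3 by a double bond, along with the methyl group and C6, and it is drawn as a stereocentre. C6 is joined to C8, which bears one hydrogen and is doubly bonded to C1. C1 bears one hydrogen and the aryl ring, and the chlorine of that ring stands on the ring carbon next to the one attached to C1. Across the C1-C8 double bond, C6 and the aryl ring are drawn trans.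

Which bonds change? One bond forms and one breaks. C1-O3 forms, joining the oxygen on selenium to the carbon that bears the aryl ring. C6-Se2 breaks, which detaches the selenium from the allyl chain. In the same step, C8-C6 rises to a double bond, C1-C8 drops to a single bond, and Se2-O3 drops to a single bond.

What shape do the reacting atoms take on the way? At the saddle point, C1, C8, C6, Se2 and O3 form a ring of five atoms.

What is new in the product? C1 now bears O3 and is drawn as a stereocentre, with C8 and C6 as a vinyl group on it. Se2 now bears only the methyl group and O3.

Gas phase, electronic energies, barriers from the reactant at its lowest located minimum; the geometries come from B3LYP-D3(BJ)/def2-SVP. The barrier of this step: 8.1 kcal/mol at B3LYP-D3(BJ)/def2-SVP; 11.2 kcal/mol at B3LYP-D3(BJ)/def2-TZVP; the move, +3.1 kcal/mol. The class's own record, 63 steps computed alike: a median move of +5.6 kcal/mol, eight of ten from +2.4 kcal/mol to +6.9 kcal/mol: this step lies inside that span. In eight of ten or more of these steps the class's median, added to the barrier at B3LYP-D3(BJ)/def2-SVP, gave the barrier at B3LYP-D3(BJ)/def2-TZVP to within 3.2 kcal/mol: on a next step of the class computed alike allow for that much. On this step itself 8.1 kcal/mol with the median added gives 13.7 kcal/mol, 2.5 kcal/mol from the 11.2 kcal/mol at B3LYP-D3(BJ)/def2-TZVP: within that allowance; without the median added the miss is 3.1 kcal/mol; this step is one of the 63 steps counted.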